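The forecaster could see the drawn structures, the list of bonds that change, the level of theory and the medium; it could see no number of the calculation. The reactant is `[H]/N=[CH:4]/[C@H:2](C)[CH2:7][OH:9]`, and the products are `C[CH:2]=[CH2:7]` and `[H]/N=[CH:4]\[OH:9]`. In the reactant, C4 is the imine carbon and is bonded to C2. C2 bears a methyl group and is bonded to C7, and C7 bears the hydroxyl oxygen O9. Between the reactant and the products C4-O9 forms, C2-C4 breaks and C7-O9 breaks. In the drawn structures C2-C7 rises to a double bond. The four reacting atoms C4, C2, C7 and O9 form a ring of four atoms at the transition state, and no hydrogen changes its place among them.

The forecaster reasoned that a four-centre exchange of bonds gives poor orbital overlap in so small a ring. It reasoned that the imine pi system at C4 would be a spectator, so that it would offer no pericyclic relief. The forecaster concluded that the barrier would be high. To the forecaster the substituents were of small help: the methyl group on C2 should stabilise the developing alkene, and the lone pairs on O9 should make the oxygen a passable migrating group toward C4. The forecaster expected all three changing bonds to be partially engaged at the saddle point, and it therefore expected a central transition state. For the geometry, the forecaster pictured C2-C4 as clearly stretched, and it pictured C4-O9 as a long contact.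

The geometry of the saddle point comes next. The calculation gives C4-O9 at 1.64 Å and C2-C4 at 1.84 Å and C7-O9 at 1.94 Å at the transition state. For what follows, the bond orders are of Wiberg's kind, in the IAO basis and the charges are IAO charges, at B3LYP-D3(BJ)/def2-SVP on the data set's geometries. The forming bond to oxygen has a C4-O9 bond order of 0.64 at the transition state, and the breaking carbon-carbon bond has a C2-C4 bond order of 0.57. The other bond to oxygen has a C7-O9 bond order of 0.40, and the bond that becomes the alkene has a C2-C7 bond order of 1.28. On how far each has come: C4-O9 has made 59% of its change in bond order, and C2-C4 has made 43% of its change in bond order. For the third bond, C7-O9 has made 59% of its change in bond order. Over the whole ring, on average the three forming and breaking bonds stand at 53% of their change in bond order, and the calculation gives a synchronicity of 0.90 at the transition state. The charges in the ring are 0.18 e on C4 at the transition state, -0.19 e on C2 and -0.52 e on O9.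

The remaining question is the height of the saddle point. On the convention for the energies: barriers are counted from the reactant as the data set optimised it on its own; unless something else is named they are given in electronic energy, in the gas phase, at B3LYP-D3/TZVP. The RGD1 data set reports no path followed from this saddle point at a DFT level; it assigned the saddle point to this reaction with a trained classifier; the energies, at B3LYP-D3/TZVP, are the set's own, and the bond orders and charges are ours, at B3LYP-D3(BJ)/def2-SVP on the set's geometries. The calculation gives a 76.6 kcal/mol barrier in electronic energy at B3LYP-D3/TZVP in the gas phase (above the reactant as the data set optimised it on its own). Between the two sides it gives a reaction energy in electronic energy at B3LYP-D3/TZVP in the gas phase (between the molecules of the two sides, each as the data set optimised it on its own) that comes to 14.4 kcal/mol. For the back reaction of the two products it gives a 62.2 kcal/mol reverse barrier in electronic energy at B3LYP-D3/TZVP in the gas phase (above the separate products, each as the data set optimised it on its own).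

The verdicts can now be set down item by item. On the position of the transition state: the blind forecast that the transition state would be central holds: the saddle point is central. On the forming bond: the blind forecast of 1.95 Å for C4-O9 at the transition state came out 0.31 Å too long. On the breaking carbon-carbon bond: the forecast of 2.15 Å for C2-C4 came out 0.31 Å too long. On the barrier: the blind forecast of 62.0 kcal/mol for the barrier in electronic energy at B3LYP-D3/TZVP in the gas phase (above the reactant as the data set optimised it on its own) came out 14.6 kcal/mol too low.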